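How close can a forecast made from the structures alone come to what the calculation finds for this step?

Start with the forecaster's position. The forecaster could see the structures and the bonds that change; it could see no number from the calculation. This is what lay in front of it: `C/[N+:5]([CH2-:2])=[CH:9]/[C:1](C)=O.CC(=O)[C:7]#[CH:8]>>CC(=O)[C:7]1=[CH:8][CH2:2][N:5](C)[C@@H:9]1[C:1](C)=O`. The step drawn here, read from left to right, is a 1,3-dipolar cycloaddition of an azomethine ylide to an alkyne. Partner A is `[CH2-:2]/[N+:5](C)=[CH:9]\[C:1](C)=O`, which bears C1, C2, N5 and C9, and partner B is `[CH:8]#[C:7]C(C)=O`, which bears C7 and C8.

Read the drawing slowly. Partner A has an acetyl group on C9 and a bare methylene end at C2, and N5 between them bears a methyl group. As drawn, N5 carries a formal positive charge and C2 a formal negative one. Partner B has an acetyl group on C7, and C8 is the alkyne carbon with one hydrogen. Two bonds form, C9-C7 and C2-C8. The product has a five-membered ring that holds one nitrogen.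

Now follow the forecaster's reasoning. The forecaster reasoned that the acetyl group on C9 would pull anionic character toward that carbon. It expected C2 to be the more nucleophilic end of partner A. The forecaster argued that the acetyl group on C7 should make the remote carbon C8 the electrophilic position. It expected the main orbital interaction to run between C2 and C8. At the transition state, C2-C8 should be clearly shorter than C9-C7.

For the barrier, the forecaster thought partner A would be a high-lying donor and partner B a strongly activated acceptor. That pairing should give a small frontier gap. The acetyl group on C9 should temper the reactivity of partner A, and organizing the two partners should add a cost. From these opposing pulls the forecaster inferred a figure for the barrier. The forecaster pictured long bonds and an alkyne only beginning to bend, and it expected an early transition state.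

Now to the calculation, beginning at the methylene end of partner A. The optimised saddle point has C2-C8 measuring 2.24 Å at the transition state. The forecast of 2.15 Å for C2-C8 is 0.09 Å shorter than the calculated value and counts as a hit. Across the new ring, the same structure has C9-C7 measuring 2.73 Å. The forecast of 2.55 Å for C9-C7 is 0.18 Å shorter than the calculated value. In the finished ring, the calculation has C9-C7 measuring 1.51 Å at the product end of the path and C2-C8 measuring 1.51 Å.

The motion across the saddle point belongs to a single imaginary frequency of 304i cm-1. Of the stretching of the two forming bonds in the imaginary mode, C2-C8 makes up 89%.

What does it cost to get there? For the energies, energies are given in free energy (low modes after Grimme, 1 M) at B3LYP-D3(BJ)/def2-TZVP//B3LYP-D3(BJ)/def2-SVP in the gas phase and a barrier is counted from the complex of the two partners, unless something else is named. Preparing the first molecule takes 6.5 kcal/mol of electronic energy to distort partner A into its transition-state shape at B3LYP-D3(BJ)/def2-SVP in the gas phase. Preparing the second takes 5.9 kcal/mol of electronic energy to distort partner B into its transition-state shape at B3LYP-D3(BJ)/def2-SVP in the gas phase. Against that bill stands an electronic interaction energy of -18.1 kcal/mol between the two distorted partners at the transition state at B3LYP-D3(BJ)/def2-SVP in the gas phase. The step itself comes with a 7.1 kcal/mol barrier in free energy (low modes after Grimme, 1 M) above the complex of the two partners at B3LYP-D3(BJ)/def2-TZVP//B3LYP-D3(BJ)/def2-SVP in the gas phase. The blind forecast of 14.0 kcal/mol for the barrier in free energy (low modes after Grimme, 1 M) above the complex of the two partners at B3LYP-D3(BJ)/def2-TZVP//B3LYP-D3(BJ)/def2-SVP in the gas phase lies 6.9 kcal/mol over the calculated value. Across the whole step, the calculation has a reaction energy that comes to -50.5 kcal/mol in free energy (low modes after Grimme, 1 M) between the minima at the two ends of the path at B3LYP-D3(BJ)/def2-TZVP//B3LYP-D3(BJ)/def2-SVP in the gas phase.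

One question remains, on the progress of the bonds, and for it charges are IAO charges and bond orders are Wiberg bond orders in the IAO basis, at B3LYP-D3(BJ)/def2-SVP. The two new bonds stand at a bond order of 0.30 for C2-C8 at the transition state and a bond order of 0.11 for C9-C7. Around them the structure has a bond order of 2.55 for C7-C8, a bond order of 1.16 for C9-C1 and a bond order of 1.37 for C2-N5. C2-C8 has covered 28% of the way to its product bond order, and C9-C7 has covered 11% of the way to its product bond order. The two forming bonds have made 19% of their change in bond order on average. The pair of new bonds has a synchronicity of 0.56 at the transition state. The blind forecast that the transition state would be early holds: the saddle point is early.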